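The nitrone `CC/[CH:2]=[N+:1](/C)[O-:3]` carries an ethyl group on C2 and a methyl group on N1; N1 bears the formal positive charge and O3 the formal negative one. The alkene `CS(=O)(=O)[C:7](C)=[CH2:4]` has a methyl group and a methylsulfonyl group on C7, while C4 is a bare methylene end. Each molecule brings two reacting ends: C2 and O3 on one side, C4 and C7 on the other.

Two orientations can be drawn. With the substituted carbon at oxygen the reaction is `CC/[CH:2]=[N+:1](/C)[O-:3].CS(=O)(=O)[C:7](C)=[CH2:4]>>CC[C@H:2]1[N:1](C)[O:3][C@:7](C)(S(C)(=O)=O)[CH2:4]1`: C2-C4 forms and O3-C7 forms. With the substituted carbon at carbon it is `CC/[CH:2]=[N+:1](/C)[O-:3].CS(=O)(=O)[C:7](C)=[CH2:4]>>CC[C@H:2]1[N:1](C)[O:3][CH2:4][C@:7]1(C)S(C)(=O)=O`: C2-C7 forms and O3-C4 forms. Both products contain a ring of five atoms, made of C2, N1, O3, C4 and C7. Each orientation can run as an endo or an exo path, with the methylsulfonyl group as the reference group. The same two molecules therefore have four paths open to them.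

From the structures one would expect the choice of orientation to rest on the new carbon-carbon bond. The forecaster reasoned that C2-C7 would join C2 to a carbon becoming quaternary. It reasoned that C2-C4 would reach the unsubstituted methylene end. It expected that negative charge developing on C7 would be stabilised by the sulfonyl group. The forecaster expected that both paths with the substituted carbon at oxygen would lie below both paths with the substituted carbon at carbon. The forecaster argued that an exo arrangement would keep the methylsulfonyl group away from the nitrone and would leave only the methyl group of C7 inside. It expected that the exo path would lie below the endo path in each orientation. It judged that the endo substituted carbon at carbon path should have the highest barrier of all.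

Energies are given in electronic energy at ωB97M-V/def2-TZVP//B3LYP-D3(BJ)/def2-SVP in the gas phase and a barrier is counted from the separated molecules, unless something else is named. Now the four barriers. The blind forecast that the barriers would rise in the order the exo substituted carbon at oxygen path, the endo substituted carbon at oxygen path, the exo substituted carbon at carbon path and the endo substituted carbon at carbon path does not hold: in rising order of the barrier in electronic energy above the separated molecules at ωB97M-V/def2-TZVP//B3LYP-D3(BJ)/def2-SVP in the gas phase: the endo substituted carbon at oxygen path, 8.1 kcal/mol, and the endo substituted carbon at carbon path, 8.6 kcal/mol, about the same; the exo substituted carbon at oxygen path, 9.9 kcal/mol; the exo substituted carbon at carbon path, 13.0 kcal/mol.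

For the two endo paths, the barrier in electronic energy above the separated molecules at ωB97M-V/def2-TZVP//B3LYP-D3(BJ)/def2-SVP in the gas phase of the endo substituted carbon at carbon path and that of the endo substituted carbon at oxygen path lie 0.5 kcal/mol apart, which counts as about the same. The endo substituted carbon at oxygen path and the endo substituted carbon at carbon path lie too close to name a winner. Between the two paths with the substituted carbon at oxygen, the barrier in electronic energy above the separated molecules at ωB97M-V/def2-TZVP//B3LYP-D3(BJ)/def2-SVP in the gas phase of the endo substituted carbon at oxygen path lies 1.8 kcal/mol below that of the exo substituted carbon at oxygen path. Across the series the calculation finds a range of 4.9 kcal/mol between the lowest and the highest value of the barrier in electronic energy above the separated molecules at ωB97M-V/def2-TZVP//B3LYP-D3(BJ)/def2-SVP in the gas phase in the series.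

The transition states come next. The charges are IAO charges and the bond orders are of Wiberg's kind, in the IAO basis, at B3LYP-D3(BJ)/def2-SVP. Take the two paths with the substituted carbon at oxygen. C2-C4 stands at 46% of its change in bond order at the transition state of the endo substituted carbon at oxygen path, and O3-C7 stands at 32% of its change in bond order. C2-C4 stands at 44% of its change in bond order at the transition state of the exo substituted carbon at oxygen path, and O3-C7 stands at 33% of its change in bond order. In position along the path, the transition state of the endo substituted carbon at oxygen path is early, and the transition state of the exo substituted carbon at oxygen path is early.

The other orientation has C2-C7 and O3-C4 as its new bonds. C2-C7 stands at 37% of its change in bond order at the transition state of the endo substituted carbon at carbon path, and O3-C4 stands at 50% of its change in bond order. C2-C7 stands at 38% of its change in bond order at the transition state of the exo substituted carbon at carbon path, and O3-C4 stands at 47% of its change in bond order. For these two, the transition state of the endo substituted carbon at carbon path is central, and the transition state of the exo substituted carbon at carbon path is central.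

The atom O3 meets C7 on two of the paths and C4 on the other two. At this atom, in rising order of the charge on O3 at the transition state: the endo substituted carbon at oxygen path, -0.45 e, and the exo substituted carbon at oxygen path, -0.45 e, about the same; the exo substituted carbon at carbon path, -0.40 e, and the endo substituted carbon at carbon path, -0.39 e, about the same.

The two orientations also end in different rings, with O3 bonded to C7 in one and to C4 in the other. For the products, in rising order of the reaction energy in electronic energy between the separate, relaxed molecules of the two sides at ωB97M-V/def2-TZVP//B3LYP-D3(BJ)/def2-SVP in the gas phase: the endo substituted carbon at oxygen path, -36.7 kcal/mol; the exo substituted carbon at oxygen path, -35.2 kcal/mol; the exo substituted carbon at carbon path, -31.3 kcal/mol, and the endo substituted carbon at carbon path, -30.8 kcal/mol, about the same. Does the reaction energy go along with the barrier here? Among the four paths, in three of the four pairs that differ in both, the lower barrier in electronic energy above the separated molecules at ωB97M-V/def2-TZVP//B3LYP-D3(BJ)/def2-SVP in the gas phase goes with the lower reaction energy between the separate, relaxed molecules of the two sides, in the other one with the higher; in one further pair the barrier differs though the reaction energy does not.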